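`C[CH:6]1[NH:1][O:7][CH2:3][CH:8]1C`

I take the opening step's bond changes before anything else. In step 1 C6-C8 and C3-O7 break. The molecule in front of me is `CC1CONC1C`, with labels `C[CH:6]1[NH:1][O:7][CH2:3][CH:8]1C`. I read it atom by atom. It is a ring of five atoms: C6, N1, O7, C3, C8. C6 bears a methyl group and one hydrogen. C8 bears a methyl group and H8. C3 is a methylene carbon. N1 bears one hydrogen. The two breaking bonds share no atom. Take both away and the ring comes apart into two fragments: C6, N1 and O7 in one, C8 and C3 in the other.

What does that leave behind? The product side is `C/[CH:6]=[NH+:1]\[O-:7]` and `[CH2:3]=[CH:8]C`. In the three-atom fragment C6-N1 rises to a double bond. Nitrogen is drawn with a plus and O7 with a minus. In the two-carbon fragment C8-C3 rises to a double bond. That molecule is propene. I check the hydrogens. None changes its partner in this step. H8 is on C8 in the ring and on C8 in propene. The methyl group on C6 stays with the charged fragment. The methyl group on C8 stays with propene.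

Now the saddle point. The reacting atoms form a ring of five atoms there. How long are the two breaking bonds in that picture? I find 2.18 Å for C6-C8 and 2.11 Å for C3-O7 at the saddle point of step 1. For bond orders I want the definition in place: bond orders are Wiberg bond orders in the IAO basis and charges are IAO charges, at B3LYP-D3(BJ)/def2-SVP on the data set's geometries. With that, the breaking pair shows C6-C8 with a bond order of 0.41 at the saddle point of step 1 and C3-O7 with a bond order of 0.39. The three bonds that remain inside the fragments show C6-N1 with a bond order of 1.33, N1-O7 with a bond order of 1.20 and C8-C3 with a bond order of 1.50.

How high is this saddle point? I want the conventions stated before any energy.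

All energies here are electronic energies, without zero-point or thermal corrections, at B3LYP-D3/TZVP in the gas phase; a barrier counts from the side before its step, each molecule optimised on its own. The energies are the RGD1 data set's own, at B3LYP-D3/TZVP; the set tied each saddle point to its reaction by a trained classifier and reports no path followed from any of them at a DFT level; bond orders and charges are ours, at B3LYP-D3(BJ)/def2-SVP on its geometries.

The calculation gives a barrier of 40.3 kcal/mol for step 1. Beside it stands a reaction energy of 21.3 kcal/mol for step 1. I commit to that and stand at the two fragments now. Two saddle points border this side. From the products of step 1 the way back is lower than the way on: 19.0 kcal/mol back over step 1's saddle point, 38.8 kcal/mol on over step 2's.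

On to the second step. A word on the labels comes before it.

Which of several like atoms carries a label into the next step is our convention, no finding; otherwise an atom keeps its label throughout.

In step 2 C6-C8 and O7-H8 form and C8-H8 breaks. I count: two bonds form, one breaks. The reactant side is the pair I have, `C/[CH:6]=[NH+:1]\[O-:7]` and `[CH2:3]=[CH:8]C`. C6 is the carbon end of the charged fragment. O7 is its oxygen end. C8 is the middle carbon of propene and bears H8. Two molecules stand on the reactant side, one on the product side.

The product is `C=C(C)C(C)NO`, with labels `C[CH:6]([NH:1][OH:7])[C:8](C)=[CH2:3]`. I read it. It is an open chain. C6 bears its methyl group, one hydrogen, N1 and C8. C6-N1 drops to a single bond, and the formal charges are gone from the drawing. O7 bears the former H8, which makes a hydroxyl group on nitrogen. N1 keeps its own hydrogen. C8 has no hydrogen in the product. It bears a methyl group, C6 and the double bond to the methylene carbon C3. That double bond is drawn on both sides of this step.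

At the saddle point the reacting atoms form a ring of five atoms: C6, N1, O7, H8, C8. Where does H8 sit between its two partners in that picture? The optimised structure has 2.02 Å for C6-C8 and 1.37 Å for O7-H8 and 1.28 Å for C8-H8 at the saddle point of step 2. In bond orders I read C6-C8 with a bond order of 0.48, O7-H8 with a bond order of 0.36 and C8-H8 with a bond order of 0.55. Inside the charged fragment I read C6-N1 with a bond order of 1.27 and N1-O7 with a bond order of 1.11.

And the energies of this step? The calculation finds a barrier of 38.8 kcal/mol for step 2. With it comes a reaction energy of -16.4 kcal/mol for step 2. The way back from the open-chain product meets a reverse barrier of 55.2 kcal/mol for step 2.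

Both steps are told. I set the two outer structures side by side.

From the first structure to the last, by the labels: O7-H8 is there at the end and was not at the start; C3-O7 and C8-H8 were there at the start and are not at the end; C6-C8 breaks and forms again on the way.

Now the energies of the chain as a whole.

Each step is an entry of its own in the data set; we have joined them: one entry's product side is the next entry's reactant side, and its energies in the two entries agree within 0.05 kcal/mol. Whether a molecule would take this road, the numbers do not say.

How is the height of the second saddle point made? The products of step 1 lie 21.3 kcal/mol above the starting molecule; step 2's barrier is 38.8 kcal/mol; so its saddle point lies 60.1 kcal/mol above the starting molecule. Where is the top of this road? The highest point of this chain is the saddle point of step 2, 60.1 kcal/mol above the starting molecule. Where does the last side stand? This chain ends 4.9 kcal/mol above the starting molecule. Two measures remain, the single barrier and the rise. The largest barrier is step 1's, 40.3 kcal/mol; the largest rise, 60.1 kcal/mol, runs from the starting molecule to step 2's saddle point: judged by electronic energy, no step of this chain is called the slowest.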